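How high is the barrier in each of these two molecules? Turn to the drawings: `c1cc(ccc1F)NC(C[S:2][c:9]1nn[c:4](-[c:3]2c(cccc2)F)[n:7]1-[c:1]1[cH:6]ccc[c:8]1OC)=O`, molecule A, and `c1c(cc[c:15](c1C)-[c:13]1[n:10]([cH:17]cc1CCC(=O)O)-[c:14]1[c:11](OC)cc(c[cH:12]1)Cl)C(=O)N`, molecule B. The step, each time, is the passage of two linked aromatic rings through a common plane. In both, the axis joins a nitrogen of a five-membered ring to a carbon of a benzene ring, and that benzene ring carries a methoxy group beside the axis. The five-membered ring of molecule A holds three nitrogens, with N7 at the axis; that of molecule B holds N10 alone. Both geometries and energies stem from the neural network potential OrbMol v2. The atoms to read are the four ring carbons flanking each axis, two on either ring, for these meet one another at the top.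

Take molecule A first. Next to the axis of molecule A, C9 bears a sulfur substituent, C4 bears an aryl ring, C8 bears a methoxy group and C6 bears a hydrogen. That aryl ring carries fluorine on the carbon beside C3. In the flat form of molecule A C9 lines up with C6, and C4 with C8. Where C9 of molecule A passes C6, the nearest approach is S2···H6 at 2.25 Å. At the top the twist of one ring against the other of molecule A comes to 8°; it is about 80° at the outset and about 65° at the finish. The group joined through C4-C3 of molecule A turns as well. The measure is gas-phase electronic energy, from the starting form. The calculation finds a barrier of 22.5 kcal/mol for molecule A. A single starting conformer stands behind each barrier. End minus start of molecule A comes to 0.7 kcal/mol, and the two count as level.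

Molecule B comes next. Around N10-C14 of molecule B, C13 bears an aryl ring, C17 bears a hydrogen, C11 bears a methoxy group and C12 bears a hydrogen. That aryl ring carries a methyl group on the carbon beside C15. At the top C13 of molecule B faces C12 and C17 faces C11. At the top, where C13 of molecule B meets C12, C15···H12 is down to 2.17 Å. At the top the twist about N10-C14 of molecule B comes to 7°; it is about 55° at the outset and about 55° at the finish. The same calculation returns a climb of 9.9 kcal/mol to the saddle point for molecule B. The end minus the start of molecule B comes to 0.2 kcal/mol, and the two count as level.

The potential was built to copy ωB97M-V in def2-TZVPD. Every energy here comes from that one route. One saddle point was located for each molecule, and more may exist. Setting the two saddle points side by side gives the answer. The barrier of molecule A is 12.6 kcal/mol higher than that of molecule B. Away from N7-C1 and N10-C14, molecule A has an amide arm on sulfur, and molecule B has a chlorine on its benzene ring, a primary amide on its aryl ring and a propanoic acid chain on its five-membered ring. These molecules differ in more than the groups beside the axis.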